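What do the drawn structures settle, before any energy is asked for? The step as drawn is `[N-:8]=[N+:3]=[O:6].Fc1c(F)c(F)c([C:2]#[CH:7])c(F)c1F>>Fc1c(F)c(F)c(-[c:2]2[n:8][n:3][o:6][cH:7]2)c(F)c1F`. C2 carries a benzene ring with five fluorine atoms, C7 carries one hydrogen, and a triple bond joins these two carbons. The other molecule is a chain of three atoms, with N8 at one end, N3 in the middle and O6 at the other end; the formal positive charge stands on N3 and the formal negative charge on N8. Two bonds form, O6-C7 and N8-C2. The product holds a five-membered ring of C2, N8, N3, O6 and C7, with the fluorinated benzene ring on C2 and the hydrogen on C7.

The step drawn here, read from left to right, is a 1,3-dipolar cycloaddition of nitrous oxide to an alkyne.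

A careful reader now wants to know where the structures behind any energy come from. The saddle point, at which the reacting atoms form a ring of five atoms, and the minima on both sides were optimised at B3LYP-D3(BJ)/def2-SVP in the gas phase. Every other level is a single point on those geometries. Two questions stay open. How high is the barrier at each level? And by how much does each level differ from the level of the geometries?

The level is B3LYP-D3(BJ)/def2-SVP in the gas phase, the energies are given in electronic energy and a barrier is counted from the separated molecules, unless something else is named. The starting value for the climb to this saddle point is a barrier of 25.2 kcal/mol at B3LYP-D3(BJ)/def2-SVP in the gas phase, in electronic energy, above the separated molecules. What comes of keeping the functional and changing the basis set? The calculation then yields a barrier of 23.2 kcal/mol at B3LYP-D3(BJ)/6-31G(d)//B3LYP-D3(BJ)/def2-SVP in the gas phase, in electronic energy, above the separated molecules. Next come two levels that differ from these in functional and basis set alike. One of them delivers a barrier of 29.7 kcal/mol at ωB97M-V/def2-TZVP//B3LYP-D3(BJ)/def2-SVP in the gas phase, in electronic energy, above the separated molecules. The other delivers a barrier of 30.7 kcal/mol at ωB97X-D/6-311+G(d,p)//B3LYP-D3(BJ)/def2-SVP in the gas phase, in electronic energy, above the separated molecules.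

What of the product side of the path? The starting value here is a -43.2 kcal/mol reaction energy at B3LYP-D3(BJ)/def2-SVP in the gas phase, in electronic energy, between the separate, relaxed molecules of the two sides. Changing the basis set brings a -48.1 kcal/mol reaction energy at B3LYP-D3(BJ)/6-31G(d)//B3LYP-D3(BJ)/def2-SVP in the gas phase, in electronic energy, between the separate, relaxed molecules of the two sides. The next single point brings a -43.6 kcal/mol reaction energy at ωB97M-V/def2-TZVP//B3LYP-D3(BJ)/def2-SVP in the gas phase, in electronic energy, between the separate, relaxed molecules of the two sides. The remaining one brings a -42.0 kcal/mol reaction energy at ωB97X-D/6-311+G(d,p)//B3LYP-D3(BJ)/def2-SVP in the gas phase, in electronic energy, between the separate, relaxed molecules of the two sides.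

Now the second question can be put, for the barrier, one level at a time. How large is the shift with the basis set changed? In electronic energy in the gas phase, the change from B3LYP-D3(BJ)/def2-SVP to B3LYP-D3(BJ)/6-31G(d)//B3LYP-D3(BJ)/def2-SVP lowers the barrier, counted from the separated molecules, by 2.0 kcal/mol. And with the next level in the same order? In electronic energy in the gas phase, the change from B3LYP-D3(BJ)/def2-SVP to ωB97M-V/def2-TZVP//B3LYP-D3(BJ)/def2-SVP raises the barrier, counted from the separated molecules, by 4.5 kcal/mol. And with the remaining level? In electronic energy in the gas phase, the change from B3LYP-D3(BJ)/def2-SVP to ωB97X-D/6-311+G(d,p)//B3LYP-D3(BJ)/def2-SVP raises the barrier, counted from the separated molecules, by 5.5 kcal/mol.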